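`C=[C:2](O)[O:7][C:1](=O)[NH2:5]`

C2-N5 has to form, C2-O7 has to break and C1-N5 has to break in this reaction: `C=[C:2](O)[O:7][C:1](=O)[NH2:5]>>O=[C:1]=[O:7].C=[C:2](O)[NH2:5]`. A class here gathers steps in which the same bonds change; in this step a carbon-nitrogen bond forms, a carbon-nitrogen bond breaks, a carbon-oxygen bond breaks and a carbon-oxygen single bond becomes a double bond; its fellow members are steps that start from one molecule, from two public data sets, recomputed here. For the class it counts which bonds change and which of them share an atom, nothing else in the molecule; no member has more than 10 non-hydrogen atoms. The reactant `C=[C:2](O)[O:7][C:1]([NH2:5])=O` is a single molecule, a carbamate ester of an enol, with the bridging oxygen O7 joining C1 to C2. C2 is an alkene carbon: besides O7 it carries a hydroxyl group and, through its double bond, a methylene end. C1 is the carbonyl carbon of the carbamate: besides O7 it carries the carbonyl oxygen and the amino nitrogen N5, which holds two hydrogens. N5 reaches C2 through C1 and O7 in the drawing. C1-O7 rises to a double bond in the same step. At the saddle point the reacting atoms C1, O7, C2 and N5 form a ring of four atoms. Two molecules result, `O=[C:1]=[O:7]` and `C=[C:2]([NH2:5])O`. One is carbon dioxide, with C1 now double-bonded to both its oxygens. The other is an enol in which C2 now bears the amino nitrogen N5 in place of O7. Both barriers are electronic energies in the gas phase, counted from the minimum at the reactant end of the path, on geometries from B3LYP-D3(BJ)/def2-SVP. The barrier of this step: 57.5 kcal/mol at B3LYP-D3(BJ)/def2-SVP; 58.3 kcal/mol at ωB97M-V/def2-TZVP; the move, +0.8 kcal/mol. That move has a median of +1.0 kcal/mol in its class (128 steps computed alike) and runs from -1.4 kcal/mol to +4.9 kcal/mol in eight of ten: this step lies inside that span. A median move of +1.0 kcal/mol is less than the scatter around it: the allowance counts for more than the median; for a next step computed alike expect the barrier at ωB97M-V/def2-TZVP within 3.9 kcal/mol of its barrier at B3LYP-D3(BJ)/def2-SVP plus the class's median: eight of ten or more of the counted steps lay inside. This step's own barriers, 57.5 kcal/mol at B3LYP-D3(BJ)/def2-SVP and 58.3 kcal/mol at ωB97M-V/def2-TZVP, differ by 0.8 kcal/mol; with the median added the sum reads 58.5 kcal/mol and misses by 0.2 kcal/mol: within the allowance. This step is itself among the 128 steps counted.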